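`C[Si](C)(C)C[N:6]=[N+:4]=[N-:9].C[C:2]#[C:7]Br`

Notes to self, azide plus bromoalkyne. The ring in which everything happens has five atoms: N6, N4, N9, C2 and C7. Three of them come from the azide `C[Si](C)(C)C[N:6]=[N+:4]=[N-:9]`, where N6 carries the methylene group that leads to the trimethylsilyl group, N4 is the middle nitrogen with the formal positive charge, and N9 is the terminal nitrogen with the formal negative charge. The other two come from the alkyne `C[C:2]#[C:7]Br`, where C2 bears the methyl group and C7 bears the bromine.

The product is `C[Si](C)(C)C[n:6]1[n:4][n:9][c:2](C)[c:7]1Br`, a triazole. Reading the two sides against each other: N6-C7 forms and N9-C2 forms. So the substituted nitrogen ends up next to the brominated carbon, and the terminal nitrogen next to the methyl-bearing carbon. The carbon-carbon triple bond of the alkyne is drawn as a ring bond in the product, and the two nitrogen-nitrogen bonds of the azide also become ring bonds. Nothing breaks outright as drawn; the whole reaction is `C[Si](C)(C)C[N:6]=[N+:4]=[N-:9].C[C:2]#[C:7]Br>>C[Si](C)(C)C[n:6]1[n:4][n:9][c:2](C)[c:7]1Br`.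

Questions I want answered as I walk along the path. Where in the stretch of bond change does the transition state lie? How long are the two new bonds there, and how much bond order do they hold? Does one of the two new bonds run ahead of the other, or do they go as a pair? How high is the barrier?

Two conventions to fix, so that I do not misread my own notes afterwards. For the bonds, by bond order is meant the Wiberg bond order in the IAO basis. For the energies, barriers are counted from the complex of the two partners; unless something else is named they are given in electronic energy, in the gas phase, at B3LYP-D3(BJ)/def2-SVP.

Start at the top of the profile and look at the two contacts between the azide ends and the alkyne carbons. In the computed path, at 28% of the stretch of the path in which the bonds change the electronic energy at B3LYP-D3(BJ)/def2-SVP in the gas phase is 18.7 kcal/mol above the complex of the two partners, with N6-C7 at 2.19 Å (bond order 0.27), N9-C2 at 2.25 Å (0.26). That is the saddle point itself, where the five reacting atoms are closed into their ring.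

The climb from this path is a barrier of 18.7 kcal/mol in electronic energy above the complex of the two partners at B3LYP-D3(BJ)/def2-SVP in the gas phase. A single-point energy on the same geometries yields a barrier of 22.5 kcal/mol in electronic energy above the complex of the two partners at ωB97M-V/def2-TZVP//B3LYP-D3(BJ)/def2-SVP in the gas phase.

Next thing to look at: the same two distances and bond orders further toward the triazole, and the energy that goes with them. The calculation finds that at 73% of the stretch of the path in which the bonds change the electronic energy at B3LYP-D3(BJ)/def2-SVP in the gas phase is 19.8 kcal/mol below the complex of the two partners, with N6-C7 at 1.69 Å (bond order 0.88), N9-C2 at 1.71 Å (0.91).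

That leaves the question of sequence between the nitrogen-carbon contact on the bromine side and the one on the methyl side. Followed over the entire stretch, along the path N6-C7 and N9-C2 change together.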